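`CC(=O)N(C)[C:2]1=[CH:3][C@@H:9](C)[O:6][C:7](=O)[CH2:5]1`

How far does the barrier of this step depend on the kind of calculation, and what do I allow for on a next step of its kind?

Let us begin with the groups on the reacting atoms: C2 carries a nitrogen that bears a methyl group and an acetyl group, C9 carries a methyl group, and C7 carries a carbonyl oxygen, in the reaction as drawn: `CC(=O)N(C)[C:2]1=[CH:3][C@@H:9](C)[O:6][C:7](=O)[CH2:5]1>>CC(=O)N(C)[C:2](/[CH:3]=[CH:9]/C)=[CH2:5].O=[C:7]=[O:6]`. As drawn, from left to right, this step is a retro-hetero-Diels-Alder loss of carbon dioxide from a 3,6-dihydro-2-pyranone to a diene.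

The reactant is a six-membered ring with one ring oxygen, O6. Walk round it from C2: C2 is double-bonded to C3, C3 is joined to C9, C9 to O6, O6 to C7, C7 to C5, and C5 back to C2. C3 bears one hydrogen. C5 is a methylene group lying between the carbonyl carbon C7 and C2. C9 also bears one hydrogen and is the one stereocentre of the ring. O6 and C7, with the carbonyl oxygen, make up the ester linkage of the ring.

Two ring bonds break: C5-C7 and C9-O6. In the same step C5-C2 rises to a double bond, C3-C9 rises to a double bond, O6-C7 rises to a double bond, and C2-C3 drops to a single bond.

O6 and C7 leave with the carbonyl oxygen as carbon dioxide, `O=C=O`. The remaining chain is the open diene `[CH2:5]=[C:2](/[CH:3]=[CH:9]/C)N(C)C(C)=O`: its new double bonds are C5-C2, which ends in a methylene group, and C3-C9, drawn trans, and the stereocentre at C9 is gone.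

Geometries from B3LYP-D3(BJ)/def2-SVP; on them electronic energies in the gas phase, barriers from the reactant at its lowest located minimum. This step's barrier is 28.7 kcal/mol at B3LYP-D3(BJ)/def2-SVP and 34.4 kcal/mol at ωB97M-V/def2-TZVP: it moves by +5.7 kcal/mol. Over 476 steps of the class, computed alike, that change has a median of +5.8 kcal/mol; its middle eight tenths run from +4.9 kcal/mol to +7.3 kcal/mol: this step lies inside that span. In eight of ten or more of these steps the class's median, added to the barrier at B3LYP-D3(BJ)/def2-SVP, gave the barrier at ωB97M-V/def2-TZVP to within 1.5 kcal/mol: on a next step of the class computed alike allow for that much. On this step itself 28.7 kcal/mol with the median added gives 34.5 kcal/mol, 0.1 kcal/mol from the 34.4 kcal/mol at ωB97M-V/def2-TZVP: within that allowance.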